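What happens to the atoms in this step, `C1CC([C:3]2([C:6](=[O:8])[N-:4][Br:1])CC2)C1>>C1CC([C:3]2([N:4]=[C:6]=[O:8])CC2)C1.[Br-:1]`?

Begin with the bonds that the drawing demands. C3-N4 forms, and C3-C6 and N4-Br1 break. C6-N4 rises to a double bond. The step drawn here, read from left to right, is a Hofmann rearrangement of an N-haloamide anion to an isocyanate and a halide ion.

Now look at the neighbours of those atoms. The skeleton holds a three-membered ring and a four-membered ring, joined by a single bond. C3 stands in the cyclopropane ring, and it carries the cyclobutyl group as well as C6. C6 is a carbonyl carbon with O8 on it. N4 sits next to C6, with the formal negative charge and with Br1 attached. In the product N4 sits on C3, and C6 stands between N4 and O8 as the isocyanate carbon. Bromine leaves as the bromide ion and takes the negative charge with it.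

So C3 has to travel from C6 to the neighbouring N4, and Br1 has to depart from N4. That leaves several questions open. Does Br1 go off on its own, leaving something behind that lives for a while, or does C3 shift in the same event? What does the saddle point look like? Which way does the charge run? And how high is the pass?

The path has a single stage, and the saddle point carries a single imaginary frequency of 428i cm-1. Its geometry has 2.03 Å for C3-N4 and 1.66 Å for C3-C6 and 2.57 Å for N4-Br1 at the transition state. Back in the reactant stand C3-C6 measuring 1.54 Å at the reactant end of the path and N4-Br1 measuring 1.96 Å.

By bond order is meant the Wiberg bond order in the IAO basis, by charge the IAO charge, at B3LYP-D3(BJ)/ma-def2-SVP (with p functions on hydrogen). With that yardstick, how far has each bond come? N4-Br1 stands at 65% of its change in bond order at the transition state, while C3-C6 stands at 32% of its change in bond order and C3-N4 stands at 27% of its change in bond order. Which bond is out in front along the path? Along the path C3-C6 lags behind N4-Br1, and along the path C3-N4 lags behind N4-Br1. Where does the saddle point lie between reactant and product? The three forming and breaking bonds have made 42% of their change in bond order on average at the transition state, and the saddle point is central.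

Which atom takes up the electrons of the breaking N4-Br1 bond? The reactant has a charge of -0.12 e on Br1 at the reactant end of the path and a charge of -0.57 e on N4. The saddle point has a charge of -0.72 e on Br1 at the transition state and a charge of -0.35 e on N4.

That leaves the energy. Unless the sentence names something else, read every energy as free energy (harmonic, 1 M) at ωB97M-V/def2-TZVP on geometries from B3LYP-D3(BJ)/ma-def2-SVP (with p functions on hydrogen) in a conductor-like polarizable continuum model of water and every barrier as measured from the minimum at the reactant end of the path; the geometries were optimised in that medium too. For the climb to the saddle point, the calculation gives a barrier of 15.5 kcal/mol at ωB97M-V/def2-TZVP//B3LYP-D3(BJ)/ma-def2-SVP (with p functions on hydrogen) in a conductor-like polarizable continuum model of water, in free energy (harmonic, 1 M), above the minimum at the reactant end of the path. Where does the step end? It ends with a reaction energy of -44.8 kcal/mol at ωB97M-V/def2-TZVP//B3LYP-D3(BJ)/ma-def2-SVP (with p functions on hydrogen) in a conductor-like polarizable continuum model of water, in free energy (harmonic, 1 M), between the minima at the two ends of the path.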